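Let us start with what is on the board. In `CC(=O)/[CH:7]=[N+:9](/C)[O-:1]` the carbon C7 carries an acetyl group and one hydrogen, and its double bond runs to N9. That nitrogen bears a methyl group and the oxygen O1, and the formal charges sit on N9 and O1. In `C[C:6]#[C:2]CC#N` the triple bond joins C6 and C2. C6 carries a methyl group, and C2 carries a cyanomethyl group, with a methylene between the triple bond and the cyano group.

Each molecule offers two reacting ends, C7 and O1 on one side, C6 and C2 on the other, and we can pair them in two ways. On path 1, C7 meets C6 and O1 meets C2: `CC(=O)/[CH:7]=[N+:9](/C)[O-:1].C[C:6]#[C:2]CC#N>>CC(=O)[C@H:7]1[N:9](C)[O:1][C:2](CC#N)=[C:6]1C`. On path 2, C7 meets C2 and O1 meets C6: `CC(=O)/[CH:7]=[N+:9](/C)[O-:1].C[C:6]#[C:2]CC#N>>CC(=O)[C@@H:7]1[N:9](C)[O:1][C:6](C)=[C:2]1CC#N`. Either way two bonds form, C7-N9 drops to a single bond, and the triple bond C6-C2 becomes a double bond. Both products have a five-membered ring, with N9 and O1 side by side in it. Path 1 puts the methyl group on the ring carbon next to C7 and the cyanomethyl group on the ring carbon next to O1, in `CC(=O)[C@@H]1C(C)=C(CC#N)ON1C`; path 2 swaps them, in `CC(=O)[C@H]1C(CC#N)=C(C)ON1C`.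

What can we say from the structures alone? The forecaster reasoned that both alkyne substituents would act weakly and in opposite directions. It expected these two effects to nearly cancel. The forecaster judged that the room around C7 and O1 would decide the matter. The forecaster reasoned that the larger cyanomethyl group should stay remote from the acetyl group on C7 and should sit beside O1. The forecaster expected that path 1 would have the lower barrier. It expected the gap to be small, because the two ends of the alkyne would differ so little.

Unless something else is named, an energy here is an electronic energy at ωB97M-V/def2-TZVP on geometries from B3LYP-D3(BJ)/def2-SVP in the gas phase and a barrier is counted from the separated molecules. The blind forecast that path 1 would have the lower barrier does not hold: the barrier in electronic energy above the separated molecules at ωB97M-V/def2-TZVP//B3LYP-D3(BJ)/def2-SVP in the gas phase on path 2, 9.2 kcal/mol, is lower than that on path 1, 10.7 kcal/mol. The barrier in electronic energy above the separated molecules at ωB97M-V/def2-TZVP//B3LYP-D3(BJ)/def2-SVP in the gas phase of path 2 lies 1.5 kcal/mol below that of path 1. By the calculation, path 2 is favoured over path 1, of the paths computed. Turning to the size of that gap, the blind forecast of 1.5 kcal/mol for the gap by which path 1 would lie below the other, both barriers taken in electronic energy above the separated molecules at ωB97M-V/def2-TZVP//B3LYP-D3(BJ)/def2-SVP in the gas phase, came out 3.0 kcal/mol too large.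

What do the two transition states look like? On both paths the reacting atoms form a ring of five atoms, and the carbonyl group on C7 is s-trans. Before we read charges and bond changes, one convention: charges are IAO charges and bond orders are Wiberg bond orders in the IAO basis, at B3LYP-D3(BJ)/def2-SVP. The transition state is early in both paths. Setting the two side by side, the two paths are about the same in the mean share of their change in bond order that the two forming bonds have made, the charge on C7, the charge on O1 and the synchronicity, all at the transition state. Looking at the forming bonds, at the transition state of path 1, O1-C2 and C7-C6 are about equally far along.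

Now we turn to the two carbons of the former triple bond, taking on each path the carbon that meets C7 and then the carbon that meets O1. Path 1 shows -0.06 e on C6 at the transition state of path 1 and 0.00 e on C2. Path 2 shows -0.10 e on C2 at the transition state of path 2 and 0.04 e on C6.

We go on to the two rings at the end of the paths. The reaction energy in electronic energy between the separate, relaxed molecules of the two sides at ωB97M-V/def2-TZVP//B3LYP-D3(BJ)/def2-SVP in the gas phase on path 1, -50.9 kcal/mol, is higher than that on path 2, -53.6 kcal/mol. One pair of barriers remains to put on the board: the barrier in electronic energy above the separated molecules at B3LYP-D3(BJ)/def2-SVP in the gas phase on path 2, 5.2 kcal/mol, is lower than that on path 1, 6.5 kcal/mol.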